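Student: When the barrier of one saddle point is quoted at several levels of theory, how far apart do the numbers lie?

Tutor: That is best answered on one case, so let us begin with the structures and leave the numbers for later. Here is the step as drawn: `CS(=O)(=O)[N:9]=[N+:4]=[N-:3].CN(C)[C:2]#[C:5]C>>CN(C)[c:2]1[n:9](S(C)(=O)=O)[n:4][n:3][c:5]1C`. Two molecules stand on the left. In the azide, N9 carries a sulfonyl group with a methyl group on its sulfur, N4 is the middle nitrogen with the formal plus charge, and N3 is the terminal nitrogen with the formal minus charge. In the alkyne, C2 carries a dimethylamino group and C5 carries a methyl group. The drawing joins the two molecules at both ends: N9-C2 forms and N3-C5 forms, so a ring closes. The ring of the product holds five atoms, C2, N9, N4, N3 and C5, with the sulfonyl group still on N9, the dimethylamino group still on C2 and the methyl group still on C5.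

The step drawn here, read from left to right, is a 1,3-dipolar cycloaddition of an azide to an alkyne.

The calculation located the saddle point of this step, and the minima on both sides of it, at B3LYP-D3(BJ)/def2-SVP. Every other level here is a single point on those geometries. Three questions are open. What does going to each other level do to the barrier? How high is the barrier at each level? And how much energy separates the two ends of the path?

For the numbers ahead, here is the setting, unless another is named: electronic energy, B3LYP-D3(BJ)/def2-SVP, the gas phase, with a barrier measured from the complex of the two partners.

Take the other levels one at a time, in alphabetical order of their names. To begin, going from B3LYP-D3(BJ)/def2-SVP to B3LYP/def2-SVP//B3LYP-D3(BJ)/def2-SVP, in electronic energy in the gas phase, raises the barrier, counted from the complex of the two partners, by 1.4 kcal/mol. Next, going from B3LYP-D3(BJ)/def2-SVP to M06-2X/6-311+G(d,p)//B3LYP-D3(BJ)/def2-SVP, in electronic energy in the gas phase, raises the barrier, counted from the complex of the two partners, by 2.5 kcal/mol. After that, going from B3LYP-D3(BJ)/def2-SVP to PBE0-D3(BJ)/def2-TZVP//B3LYP-D3(BJ)/def2-SVP, in electronic energy in the gas phase, moves the barrier, counted from the complex of the two partners, by 0.6 kcal/mol: the two values count as about the same. Finally, going from B3LYP-D3(BJ)/def2-SVP to ωB97X-D/def2-SVP//B3LYP-D3(BJ)/def2-SVP, in electronic energy in the gas phase, raises the barrier, counted from the complex of the two partners, by 3.9 kcal/mol.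

Now for the barriers themselves. Put in the same order, with the geometry's own level at the head, the barrier in electronic energy above the complex of the two partners in the gas phase, always with the saddle point and the minima on both sides as optimised at B3LYP-D3(BJ)/def2-SVP, comes to 8.5 kcal/mol at B3LYP-D3(BJ)/def2-SVP, 9.9 kcal/mol at B3LYP/def2-SVP, 11.0 kcal/mol at M06-2X/6-311+G(d,p), 9.1 kcal/mol at PBE0-D3(BJ)/def2-TZVP and 12.4 kcal/mol at ωB97X-D/def2-SVP.

That leaves the two ends of the path, again level by level. The geometry's own level has a reaction energy of -59.5 kcal/mol between the minima at the two ends of the path, in electronic energy at B3LYP-D3(BJ)/def2-SVP in the gas phase. Next stands a reaction energy of -55.7 kcal/mol between the minima at the two ends of the path, in electronic energy at B3LYP/def2-SVP//B3LYP-D3(BJ)/def2-SVP in the gas phase. Then comes a reaction energy of -61.1 kcal/mol between the minima at the two ends of the path, in electronic energy at M06-2X/6-311+G(d,p)//B3LYP-D3(BJ)/def2-SVP in the gas phase. After it stands a reaction energy of -62.6 kcal/mol between the minima at the two ends of the path, in electronic energy at PBE0-D3(BJ)/def2-TZVP//B3LYP-D3(BJ)/def2-SVP in the gas phase. The series closes with a reaction energy of -66.9 kcal/mol between the minima at the two ends of the path, in electronic energy at ωB97X-D/def2-SVP//B3LYP-D3(BJ)/def2-SVP in the gas phase.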